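`C=C/[CH:4]=[C:6](CCC)\[CH:9]=[CH:7]/[CH3:1]`

A: On C4 sits a vinyl group, and its neighbour C6 bears a propyl chain. C1 is a methyl carbon on C7, and H1 is one of its hydrogens. The whole step is `C=C/[CH:4]=[C:6](CCC)\[CH:9]=[CH:7]/[CH3:1]>>C=C[CH2:4]/[C:6](CCC)=[CH:9]\[CH:7]=[CH2:1]`.

B: Which bonds change?

A: H1-C4 forms and H1-C1 breaks. C1-C7 rises to a double bond and C7-C9 drops to a single bond. C9-C6 rises to a double bond and C6-C4 drops to a single bond.

A: The step drawn here, read from left to right, is a [1,5]-sigmatropic hydrogen shift.

B: What would one expect for the energy of the product from the structures alone?

A: The forecaster reasoned that the step gives up one unit of conjugation, since C4 would become a saturated carbon. It also thought that an internal alkene would be traded for a terminal one. The reaction energy was therefore expected to be positive.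

B: And the barrier?

A: The forecaster pictured a compact diene arrangement with H1 bridging C1 and C4. It argued that an unfavourable step would have a later saddle point and a raised barrier. It expected the lowest reactant form to be extended and to add a conformational cost.

B: Which energy are we counting in?

A: What follows is electronic energy at ωB97M-V/def2-TZVP on geometries from B3LYP-D3(BJ)/def2-SVP in the gas phase, with each barrier counted from the reactant at its lowest located minimum, wherever nothing else is named.

B: How high is the saddle point, then?

A: The calculation arrives at a barrier that comes to 40.9 kcal/mol in electronic energy above the reactant at its lowest located minimum at ωB97M-V/def2-TZVP//B3LYP-D3(BJ)/def2-SVP in the gas phase.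

A: The blind forecast of 39.0 kcal/mol for the barrier in electronic energy above the reactant at its lowest located minimum at ωB97M-V/def2-TZVP//B3LYP-D3(BJ)/def2-SVP in the gas phase turned out 1.9 kcal/mol too low, which counts as a hit.

B: Now go through the other kinds of energy, beginning with zero-point energy.

A: That correction leaves a barrier that comes to 37.9 kcal/mol in electronic energy with zero-point energy above the reactant at its lowest located minimum at ωB97M-V/def2-TZVP//B3LYP-D3(BJ)/def2-SVP in the gas phase.

B: What is the enthalpy of activation?

A: The enthalpy of activation is the enthalpy difference between the transition state and the reactant, with zero-point and thermal terms added to the electronic energy. Here the calculation has a barrier that comes to 37.2 kcal/mol in enthalpy above the reactant at its lowest located minimum at ωB97M-V/def2-TZVP//B3LYP-D3(BJ)/def2-SVP in the gas phase.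

B: And free energy?

A: The harmonic treatment yields a barrier that comes to 39.2 kcal/mol in free energy (harmonic, 1 atm) above the reactant at its lowest located minimum at ωB97M-V/def2-TZVP//B3LYP-D3(BJ)/def2-SVP in the gas phase. Grimme's treatment of the low modes yields a barrier that comes to 38.9 kcal/mol in free energy (low modes after Grimme, 1 atm) above the reactant at its lowest located minimum at ωB97M-V/def2-TZVP//B3LYP-D3(BJ)/def2-SVP in the gas phase. The change of standard state brings a barrier that comes to 38.9 kcal/mol in free energy (low modes after Grimme, 1 M) above the reactant at its lowest located minimum at ωB97M-V/def2-TZVP//B3LYP-D3(BJ)/def2-SVP in the gas phase.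

B: Is there another starting point for the count?

A: The path has a reactant end of its own, and it carries a barrier that comes to 35.4 kcal/mol in electronic energy above the minimum at the reactant end of the path at ωB97M-V/def2-TZVP//B3LYP-D3(BJ)/def2-SVP in the gas phase.

B: Where does the step lead?

A: The step has a reaction energy of 3.3 kcal/mol in electronic energy between the reactant and the product, each at its lowest located minimum at ωB97M-V/def2-TZVP//B3LYP-D3(BJ)/def2-SVP in the gas phase.

A: The blind forecast of 6.0 kcal/mol for the reaction energy in electronic energy between the reactant and the product, each at its lowest located minimum at ωB97M-V/def2-TZVP//B3LYP-D3(BJ)/def2-SVP in the gas phase turned out 2.7 kcal/mol too high.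

A: The path shows a reaction energy of 0.8 kcal/mol in electronic energy between the minima at the two ends of the path at ωB97M-V/def2-TZVP//B3LYP-D3(BJ)/def2-SVP in the gas phase.

A: The geometry level gives a reaction energy of 2.2 kcal/mol in electronic energy between the minima at the two ends of the path at B3LYP-D3(BJ)/def2-SVP in the gas phase.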